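Which bonds have to be made and broken in `C=CC[N+:6](=[CH2:7])[O-:5].N#C[C:2](C#N)=[CH2:1]>>C=CC[N:6]1[CH2:7][C:2](C#N)(C#N)[CH2:1][O:5]1`? Two bonds form: C7-C2 and O5-C1. No bond breaks outright as drawn. C7-N6 drops to a single bond, and C2-C1 drops to a single bond. N6-O5 is drawn as a single bond on both sides of the arrow.

What does each partner bring to these changes? One reactant is a nitrone. Its nitrogen, N6, has a double bond to the methylene carbon C7, a single bond to O5 and a bond to an allyl group. As drawn, N6 bears a formal positive charge and O5 a formal negative one. The three atoms C7, N6 and O5 make a chain, and its two ends, C7 and O5, are the atoms that take up new partners. The other reactant is an alkene with a methylene end, C1, and an inner carbon, C2, which carries two cyano groups.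

Which end goes to which? The labels settle that. C7 is joined to C2, the carbon with the cyano groups, and O5 is joined to the methylene end C1. The chain of three atoms and the pair of two are linked at both ends, so a ring closes.

What does the product look like? It holds a five-membered ring, which runs O5, N6, C7, C2, C1 and back to O5. N6 carries the allyl group, and the double bond of that group is drawn unchanged on both sides. C2 bears both cyano groups and is bonded to the two ring methylene carbons, C7 and C1. The formal charges of the nitrone are gone from the drawing.

What stands between the two sides? The reaction as drawn is a single step with one saddle point, and at that saddle point the reacting atoms form a ring of five atoms.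

Each number in a solvent rests on single points at the gas-phase geometries, in electronic energy at B3LYP-D3(BJ)/def2-SVP, and is set against the gas phase; the barrier is counted from the complex of the two partners; up to 0.5 kcal/mol counts as about the same. For this step the calculation finds a barrier of 7.3 kcal/mol in the gas phase.

Acetonitrile lowers the barrier by 2.6 kcal/mol in the conductor-like model and lowers it by 3.4 kcal/mol in SMD. Toluene lowers the barrier by 1.4 kcal/mol in the conductor-like model and lowers it by 1.6 kcal/mol in SMD. Acetonitrile leaves the barrier 1.2 kcal/mol below where toluene leaves it, both in the conductor-like model.

Charges are IAO charges. The labelled atoms are C1 and C2 of the alkene and O5, N6 and C7 of the nitrone; at them C7-C2 and O5-C1 form, C7-N6 and C2-C1 each drop to a single bond, and N6-O5 stands single as drawn on both sides. At the transition state the labelled atoms bear 0.32 e less charge, signs aside, than at the reactant end of the path. Of every 100 steps computed alike whose labelled atoms bear over 0.10 e less charge, signs aside, at the transition state, acetonitrile in the conductor-like model lowers the barrier in 31, leaves it about the same in 37 and raises it in 32: this step is one of the 31 with the lower barrier; in SMD acetonitrile lowers this step's barrier.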